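The methyl member is drawn as `FC(F)(F)c1cccc(-[c:10]2[n:7][n:3][cH:9][n:1][n:2]2)c1.C[C:5]#[CH:8]>>C[C:5]1=[CH:8][C@:10]2(c3cccc(C(F)(F)F)c3)[N:7]=[N:3][C@H:9]1[N:1]=[N:2]2`. The ring of `FC(F)(F)c1cccc(-[c:10]2[n:7][n:3][cH:9][n:1][n:2]2)c1` holds an aryl group bearing a trifluoromethyl group on C10 and a hydrogen on C9. The alkyne `[CH:8]#[C:5]C` has a hydrogen on C8 and the methyl group on C5. In the methoxy member the alkyne is `[CH:8]#[C:5]OC`, with the methoxy group on C5 in place of the methyl group, and everything else is drawn alike. Two bonds form in each member, C10-C8 and C9-C5. The varied group therefore sits directly on an atom that gains a bond, and that atom is bonded to C8, the other alkyne carbon that gains one.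

The forecaster reasoned that the ring would act as the electron-poor diene and the alkyne as the dienophile. It reasoned that the barrier would be set mainly by how readily the alkyne gives electron density to the ring. The forecaster judged the methyl group a weak donor and the methoxy group a strong one. The forecaster expected the oxygen lone pair to push density onto C8 and to shrink the gap to the empty level of the ring. The forecaster concluded that the methoxy member would have the clearly lower barrier, by a gap usual for an alkoxy donor in place of an alkyl one.

Unless something else is named, barriers are counted from the separated molecules and given in electronic energy, in the gas phase, at ωB97M-V/def2-TZVP//B3LYP-D3(BJ)/def2-SVP. The blind forecast that the methoxy member would have the lower barrier holds: the barrier in electronic energy above the separated molecules at ωB97M-V/def2-TZVP//B3LYP-D3(BJ)/def2-SVP in the gas phase for the methoxy member, 15.7 kcal/mol, is lower than that for the methyl member, 17.2 kcal/mol. On the size of the gap, the blind forecast of 6.0 kcal/mol for the gap by which the methoxy member would lie below the other, both barriers taken in electronic energy above the separated molecules at ωB97M-V/def2-TZVP//B3LYP-D3(BJ)/def2-SVP in the gas phase, came out 4.5 kcal/mol too large. Set side by side, the barrier in electronic energy above the separated molecules at ωB97M-V/def2-TZVP//B3LYP-D3(BJ)/def2-SVP in the gas phase of the methoxy member lies 1.5 kcal/mol below that of the methyl member. The calculation also gives the pair at the geometry's own level, where the barrier in electronic energy above the separated molecules at B3LYP-D3(BJ)/def2-SVP in the gas phase for the methoxy member, 12.7 kcal/mol, is lower than that for the methyl member, 14.3 kcal/mol.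

The transition states come next. The charges are IAO charges and the bond orders are of Wiberg's kind, in the IAO basis, at B3LYP-D3(BJ)/def2-SVP. The transition state is early in both members. For the methyl member, C9-C5 and C10-C8 are about equally far along at the transition state of the methyl member. Across the pair, the two members are about the same in the share of its change in bond order that C10-C8 has made, the share of its change in bond order that C9-C5 has made, the charge on C10 and the charge on C9, all at the transition state.

In the drawn products, C10-N2, C10-N7, N1-C9 and N3-C9 drop to single bonds and C5-C8 drops from a triple to a double bond, while N2-N1 and N7-N3 rise to double bonds. The step ends in the bicyclic adducts `CC1=C[C@]2(c3cccc(C(F)(F)F)c3)N=N[C@H]1N=N2` and `COC1=C[C@]2(c3cccc(C(F)(F)F)c3)N=N[C@H]1N=N2`, and in the calculation the reaction energy in electronic energy between the separate, relaxed molecules of the two sides at ωB97M-V/def2-TZVP//B3LYP-D3(BJ)/def2-SVP in the gas phase for the methyl member, -36.8 kcal/mol, is higher than that for the methoxy member, -46.6 kcal/mol.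

The alkyne carbons remain, beginning with C5, which carries the varied group. At C5, the charge on C5 at the transition state of the methyl member, 0.02 e, is more negative than that at the transition state of the methoxy member, 0.18 e. At C8, bonded to C5, the charge on C8 at the transition state of the methoxy member, -0.28 e, is more negative than that at the transition state of the methyl member, -0.19 e. Does the charge on C8 at the transition state go along with the barrier here?

In this pair the lower barrier in electronic energy above the separated molecules at ωB97M-V/def2-TZVP//B3LYP-D3(BJ)/def2-SVP in the gas phase goes with the more negative charge on C8 at the transition state.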